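What has to be made and broken in `C[C:9](C)=[C:5](O)/[N:4]=[C:1](\C)N>>C[C:9]1(C)[N:4]2[C:5]1(O)[C:1]2(C)N`? Two new bonds have to form, C5-C1 and C9-N4. None of the drawn bonds is lost outright: C5-C9 drops to a single bond, and C1-N4 drops to a single bond. Reading the product as drawn, C5, N4 and C9 make up one three-membered ring, C5, N4 and C1 make up another, and the two rings share the atoms C5 and N4. The hydroxyl group stays on C5, the amino group and a methyl group stay on C1, and two methyl groups stay on C9. At the saddle point the reacting atoms form a ring of four atoms.

That structure and the minima on both sides were optimised at B3LYP-D3(BJ)/def2-SVP, in gas phase; every other level named below is a single point on those structures. A sceptic needs to know two things before trusting any one barrier. How high is the saddle point at the level that found it? And how far does that number differ from level to level?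

Barriers are counted from the minimum at the reactant end of the path; unless something else is named they are given in electronic energy, in the gas phase, at B3LYP-D3(BJ)/def2-SVP. The climb comes out as a 74.8 kcal/mol barrier in electronic energy above the minimum at the reactant end of the path at B3LYP-D3(BJ)/def2-SVP in the gas phase. And what separates the two ends of the path? The calculation gives a reaction energy in electronic energy between the minima at the two ends of the path at B3LYP-D3(BJ)/def2-SVP in the gas phase that comes to 49.3 kcal/mol.

Does the dispersion term matter for this barrier? The level that leaves that term out comes next. Here the climb is a 74.9 kcal/mol barrier in electronic energy above the minimum at the reactant end of the path at B3LYP/def2-SVP//B3LYP-D3(BJ)/def2-SVP in the gas phase. Alongside it stands a reaction energy in electronic energy between the minima at the two ends of the path at B3LYP/def2-SVP//B3LYP-D3(BJ)/def2-SVP in the gas phase that comes to 48.9 kcal/mol. At B3LYP-D3(BJ)/def2-SVP, in electronic energy, the D3(BJ) dispersion term moves the barrier, counted from the minimum at the reactant end of the path, by 0.1 kcal/mol, which counts as about the same.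

One level remains, and it differs in both method and basis set. What does it make of the climb? This calculation delivers a 74.0 kcal/mol barrier in electronic energy above the minimum at the reactant end of the path at M06-2X/def2-TZVP//B3LYP-D3(BJ)/def2-SVP in the gas phase. Beside it stands a reaction energy in electronic energy between the minima at the two ends of the path at M06-2X/def2-TZVP//B3LYP-D3(BJ)/def2-SVP in the gas phase that comes to 42.3 kcal/mol. How large is the shift in the barrier? Going from B3LYP-D3(BJ)/def2-SVP to M06-2X/def2-TZVP//B3LYP-D3(BJ)/def2-SVP, in electronic energy in the gas phase, moves the barrier, counted from the minimum at the reactant end of the path, by 0.8 kcal/mol, which counts as about the same.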